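`CO[c:3]1[cH:8][cH:1]c(=O)o[cH:9]1.CO[C:2]#[CH:4]>>CO[C:3]1=[CH:8][C@@H:1]2C(=O)O[C@H:9]1[CH:4]=[C:2]2OC`

`CO[c:3]1[cH:8][cH:1]c(=O)o[cH:9]1.C[C:2]#[CH:4]>>CO[C:3]1=[CH:8][C@@H:1]2C(=O)O[C@H:9]1[CH:4]=[C:2]2C`

The two reactions shown share their class: either one, taken from left to right as drawn, is a Diels-Alder reaction of a 2-pyrone with an alkyne.

The single change between the two structures is the group on C2: a methoxy group in the methoxy member, a methyl group in the methyl member. On the left-hand side of each reaction stand two molecules: the pyrone, which carries a methoxy group on C3, and a terminal alkyne, whose triple bond joins C2 to C4 and whose hydrogen sits on C4. On the right-hand side stands one molecule, a bicycle in which the ring ester unit of the pyrone bridges C1 and C9. In both members the right-hand side has two new bonds, C1-C2 and C9-C4, and no pair of atoms bonded on the left-hand side is parted on the right-hand side. C1-C8 drops to a single bond, and so does C3-C9. C8-C3 rises to a double bond. C2-C4, a triple bond on the left-hand side, is a double bond on the right-hand side. The changed group sits directly on an atom whose bonds change: on the left-hand side on C2 at one end of the triple bond, on the right-hand side on C2 of the C2-C4 double bond, the carbon that holds the new C1-C2 bond.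

Gas phase and electronic energy are common to the four reaction energies; a difference of 1.0 kcal/mol or less is too close to call; above that, the lower reaction energy is the more negative or less positive one; a reaction energy is, for both members, the difference between the separate, relaxed molecules of the two sides, left-hand side subtracted from right-hand side; the same structures, those optimised at B3LYP-D3(BJ)/def2-SVP, are used at both levels. Taken at M06-2X/def2-TZVP, the reaction energy is -51.3 kcal/mol in the methoxy member's case and -39.6 kcal/mol in the methyl member's, so that the methoxy member lies 11.7 kcal/mol lower. At ωB97M-V/def2-TZVP the methoxy member shows a reaction energy of -56.7 kcal/mol, the methyl member one of -44.5 kcal/mol, so that the methoxy member lies 12.2 kcal/mol lower. Subtracting the methoxy member's reaction energy from the methyl member's gives the energy of a formal exchange: the methyl member's reaction forwards, the methoxy member's backwards. Putting ωB97M-V/def2-TZVP in place of M06-2X/def2-TZVP shifts the methoxy member's reaction energy by -5.4 kcal/mol and the methyl member's by -4.9 kcal/mol; the difference between the two changes by 0.5 kcal/mol, from +11.7 kcal/mol to +12.2 kcal/mol. In this class, where 533 pairs of 315 reactions are counted, by size, reaction energies shift by 4.8 kcal/mol in the median and differences change by 0.5 kcal/mol; eight in ten differences change by no more than 0.8 kcal/mol; for the 421 pairs that can be ranked at M06-2X/def2-TZVP, the ranking at ωB97M-V/def2-TZVP is the same in 389, reversed in none and too close to call in 32; that count includes this pair. For one more pair from the class, take the difference at ωB97M-V/def2-TZVP to be its value at M06-2X/def2-TZVP: within 0.8 kcal/mol of that value eight times out of ten; in 389 of the 421 ranked pairs the lower member stays the same; one reaction energy alone shifts by 4.8 kcal/mol in the median, at least double the 0.5 kcal/mol of a difference; agreement between the two settings is counted; the accuracy of either level is a separate matter. This pair's own difference changes by 0.5 kcal/mol between the two settings, within the rule's 0.8 kcal/mol; and the methoxy member keeps the lower reaction energy from M06-2X/def2-TZVP to ωB97M-V/def2-TZVP.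

How often such an estimate holds was counted on some computed cases of the class; for further cases it may hold less often.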